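What lay before the forecaster were the two drawn molecules, the bonds that change, the level and the medium; no number of the calculation was in view. Partner A is `CC[C:8](=[N+:9]=[N-:4])C(=O)OC`, which bears N4, C8 and N9, and partner B is `[CH2:3]=[C:1](C#N)C#N`, which bears C1 and C3. In partner A the carbon C8 bears an ethyl group and a methyl ester group and is joined to N9, which is joined to the terminal N4. In partner B the carbon C1 bears two cyano groups, and C3 is a methylene end. In the product, `CC[C@:8]1(C(=O)OC)[CH2:3][C:1](C#N)(C#N)[N:4]=[N:9]1`, C8-C3 forms and N4-C1 forms, so a five-membered ring closes.

How would the two ends pair up in time? The forecaster reasoned that the two cyano groups would drain electron density from C3 and make it the electrophilic site. It thought of C8 as the nucleophilic end of the dipole, which the ester group should temper somewhat. The forecaster therefore expected C8 to reach for C3 as the main event. The contact of N4 with C1 was expected to stay long at the saddle point.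

How high would the climb be? The forecaster argued that the cyano groups should steady the negative charge gathering on C1, and that this would bring the barrier down. Against this, the forecaster thought that the ester and the ethyl group on C8 would work the other way. With a small barrier and an expected release of energy on ring closure, the forecaster concluded that the saddle point should come early.

Now the geometry. At the saddle point the reacting atoms form a ring of five atoms, and the optimised structure has a C8-C3 distance of 2.03 Å at the transition state. For this contact, the forecast of 2.20 Å for C8-C3 is 0.17 Å longer than the calculated value.

The other closing contact is the one at nitrogen, where the calculation finds an N4-C1 distance of 2.51 Å. The forecast of 2.90 Å for N4-C1 is 0.39 Å longer than the calculated value.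

How far have the bonds come? A word on the measures: the bond orders are of Wiberg's kind, in the IAO basis and the charges are IAO charges, at B3LYP-D3(BJ)/def2-SVP. By these measures C8-C3 has made 49% of its change in bond order at the transition state, and N4-C1 has made 21% of its change in bond order. On average the two forming bonds stand at 35% of their change in bond order. On the place of the saddle point along the path, the blind forecast that the transition state would be early holds: this is an early transition state.

What remains is the energy. The convention is this: unless something else is named, an energy here is an electronic energy at ωB97M-V/def2-TZVP on geometries from B3LYP-D3(BJ)/def2-SVP in the gas phase, and a barrier is counted from the separated molecules. On the geometry's own level the climb comes out as a barrier in electronic energy above the separated molecules at B3LYP-D3(BJ)/def2-SVP in the gas phase that comes to 3.2 kcal/mol. The single-point energies yield a barrier in electronic energy above the separated molecules at ωB97M-V/def2-TZVP//B3LYP-D3(BJ)/def2-SVP in the gas phase that comes to 7.0 kcal/mol. Against that value, the blind forecast of 8.0 kcal/mol for the barrier in electronic energy above the separated molecules at ωB97M-V/def2-TZVP//B3LYP-D3(BJ)/def2-SVP in the gas phase lies 1.0 kcal/mol over the calculated value and counts as a hit.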